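`C1COC(/[CH:2]=[S+:7]/[O-:9])O1.C[C:6]#[C:4]Br`

C2 carries one hydrogen and a dioxolane ring and is double-bonded to S7. S7 bears a formal positive charge and holds O9, which bears a formal negative one. In the other molecule a triple bond joins C6, which carries a methyl group, to C4, which carries bromine. The reaction as drawn is `C1COC(/[CH:2]=[S+:7]/[O-:9])O1.C[C:6]#[C:4]Br>>C[C:6]1=[C:4](Br)[C@@H:2](C2OCCO2)[S:7][O:9]1`.

The step drawn here, read from left to right, is a 1,3-dipolar cycloaddition of a sulfine (a thiocarbonyl oxide) to an alkyne.

The new bonds are C2-C4 and O9-C6. C2-S7 drops to a single bond. The product holds a five-membered ring of C2, S7, O9, C6 and C4, with a double bond between C4 and C6.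

How high should the climb be, and where should the step lead? The forecaster thought of the sulfine as a reasonably well stabilized dipole. The forecaster reasoned that the dioxolane ring would have to rotate out of the way as the new carbon-carbon bond formed. The forecaster judged the alkyne to be weakly activated. The forecaster reasoned that bromine would lower its empty orbital, and that the methyl group would push electron density back. It thought that an alkyne would pay extra distortion to reach a bent transition state. For the reaction energy, the forecaster reasoned that two new single bonds should replace the pi bond of the alkyne and the pi system of the sulfine. It expected the weak sulfur-oxygen single bond and the neighbouring carbon-sulfur single bond to hold back part of the gain. It expected the step to be exothermic all the same.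

What does the calculation say about the climb? What follows is electronic energy at ωB97M-V/def2-TZVP on geometries from B3LYP-D3(BJ)/def2-SVP in the gas phase wherever nothing else is named, with each barrier counted from the separated molecules. The step faces a 20.4 kcal/mol barrier in electronic energy above the separated molecules at ωB97M-V/def2-TZVP//B3LYP-D3(BJ)/def2-SVP in the gas phase. The blind forecast of 23.0 kcal/mol for the barrier in electronic energy above the separated molecules at ωB97M-V/def2-TZVP//B3LYP-D3(BJ)/def2-SVP in the gas phase lies 2.6 kcal/mol over the calculated value.

From where is the climb counted? The two partners also form a complex, a minimum of its own, and from there the saddle point stands at a 25.5 kcal/mol barrier in electronic energy above the complex of the two partners at ωB97M-V/def2-TZVP//B3LYP-D3(BJ)/def2-SVP in the gas phase.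

The two zeros can also be compared at the level that made the geometries. Counted from the complex of the two partners the barrier in electronic energy at B3LYP-D3(BJ)/def2-SVP in the gas phase is 8.2 kcal/mol higher than counted from the separated molecules. Keep basis-set superposition in mind: with a double-zeta basis, partners that sit close use each other's basis functions, so the complex and the saddle point both come out a few kcal/mol too low relative to the separated molecules.

What happens when the structures stay and the method changes? Keeping the structures of the saddle point and of the minima on both sides as B3LYP-D3(BJ)/def2-SVP gave them, the barrier in electronic energy above the separated molecules in the gas phase is 9.9 kcal/mol at B3LYP-D3(BJ)/def2-SVP, 18.1 kcal/mol at B3LYP/6-31G(d), 14.5 kcal/mol at M06-2X/6-31G(d), 10.3 kcal/mol at PBE0-D3(BJ)/def2-SVP and 20.4 kcal/mol at ωB97M-V/def2-TZVP.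

Each of these can be set against the geometry's own level. Taking the first alternative, going from B3LYP-D3(BJ)/def2-SVP to B3LYP/6-31G(d)//B3LYP-D3(BJ)/def2-SVP, in electronic energy in the gas phase, raises the barrier, counted from the separated molecules, by 8.1 kcal/mol. Next in line, going from B3LYP-D3(BJ)/def2-SVP to M06-2X/6-31G(d)//B3LYP-D3(BJ)/def2-SVP, in electronic energy in the gas phase, raises the barrier, counted from the separated molecules, by 4.6 kcal/mol. For the remaining hybrid functional, going from B3LYP-D3(BJ)/def2-SVP to PBE0-D3(BJ)/def2-SVP//B3LYP-D3(BJ)/def2-SVP, in electronic energy in the gas phase, moves the barrier, counted from the separated molecules, by 0.4 kcal/mol, which counts as about the same.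

Where does the step lead? The step delivers a reaction energy in electronic energy between the minima at the two ends of the path at ωB97M-V/def2-TZVP//B3LYP-D3(BJ)/def2-SVP in the gas phase that comes to -56.9 kcal/mol. The geometry's method returns a reaction energy in electronic energy between the minima at the two ends of the path at B3LYP-D3(BJ)/def2-SVP in the gas phase that comes to -65.7 kcal/mol. The calculation also yields a reaction energy in electronic energy between the separate, relaxed molecules of the two sides at ωB97M-V/def2-TZVP//B3LYP-D3(BJ)/def2-SVP in the gas phase that comes to -62.4 kcal/mol. The blind forecast of -38.0 kcal/mol for the reaction energy in electronic energy between the separate, relaxed molecules of the two sides at ωB97M-V/def2-TZVP//B3LYP-D3(BJ)/def2-SVP in the gas phase lies 24.4 kcal/mol over the calculated value.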